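`Br[C:3]#[N+:5][O-:4].COB(OC)[C:1]#[CH:6]>>COB(OC)[c:1]1[c:3](Br)[n:5][o:4][cH:6]1`

`C[C:3]#[N+:5][O-:4].COB(OC)[C:1]#[CH:6]>>COB(OC)[c:1]1[c:3](C)[n:5][o:4][cH:6]1`

The two reactions drawn here belong to one class: read from left to right, each is a 1,3-dipolar cycloaddition of a nitrile oxide to an alkyne.

One change separates the two drawings: C3 carries a bromine atom in the bromo member and a methyl group in the methyl member. C3 is an atom that gains a bond, so the varied group sits directly on a reacting atom. In each member one reactant is a nitrile oxide, a linear chain of C3, N5 and O4, with C3 triple-bonded to N5, a formal plus charge on N5 and a formal minus charge on O4. The other reactant is the same in both members: a terminal alkyne with C1 triple-bonded to C6, a hydrogen on C6 and a dimethoxyboryl group on C1. Two bonds form, C3-C1 and O4-C6. No bond breaks outright; C3-N5 and C1-C6, drawn triple in the reactants, each drop to a double bond in the ring. The products are isoxazoles, with a five-membered ring running C1, C3, N5, O4, C6 and back to C1. The bromine atom or the methyl group stands on C3 there, the dimethoxyboryl group on C1 next to it, and the hydrogen on C6 next to O4.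

The barriers are given in electronic energy, all of them at B3LYP-D3(BJ)/def2-SVP; both media use one set of geometries, optimised in the gas phase; for either member a barrier is the height above the separated molecules; at 1.0 kcal/mol or less a gap counts as too close to call.

The bromo member's barrier stands at 4.9 kcal/mol and the methyl member's at 8.3 kcal/mol in the gas phase; the gap is 3.4 kcal/mol, and the lower barrier is the bromo member's.

In a conductor-like polarizable continuum model of acetonitrile the barrier is 7.1 kcal/mol for the bromo member and 10.8 kcal/mol for the methyl member, a gap of 3.7 kcal/mol with the bromo member as the lower.

The change from the gas phase to the conductor-like model of acetonitrile moves the bromo member's barrier by +2.2 kcal/mol and the methyl member's by +2.5 kcal/mol; the gap, the methyl member's barrier less the bromo member's, goes from +3.4 kcal/mol to +3.7 kcal/mol: a move of 0.3 kcal/mol.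

For the 244 pairs counted in this class, which 171 reactions make up, by size, the median move is 2.0 kcal/mol for a barrier and 0.4 kcal/mol for a gap, and eight gaps of ten move by 0.9 kcal/mol or less; the order that is called in the gas phase, in 130 pairs, stands in the conductor-like model of acetonitrile in 107, is turned round in none and is too close to call in 23; this pair is one of those counted.

Turning to a further pair of the class, what the gap is in the gas phase serves as the estimate in the conductor-like model of acetonitrile, and eight of ten stay within 0.9 kcal/mol of that; a barrier by itself moves by 2.0 kcal/mol in the median, at least twice as far as a gap (0.4 kcal/mol); how true the continuum model is lies outside these numbers.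

Here the gap moves by 0.3 kcal/mol, which is within the allowance of 0.9 kcal/mol; and the order stands: the lower barrier is the bromo member's in the gas phase and in the conductor-like model of acetonitrile.

How often such an estimate holds was counted on some computed cases of the class; for further cases it may hold less often.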